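What sits on the reacting atoms of `[CH2:2]=[O+:1][O-:9].CC(=O)O[C:4]1=[CH:8]CCC1>>CC(=O)O[C@:4]12CCC[C@H:8]1[O:9][O:1][CH2:2]2`? Start with the alkene, `CC(=O)O[C:4]1=[CH:8]CCC1`. C4 and C8 are the two ends of its double bond. C4 carries an acetoxy group, joined through the ester oxygen, and a ring methylene group. C8 carries one hydrogen and a ring methylene group. The acetyl part of the acetoxy group, with its carbonyl and its methyl group, is unchanged in the drawing. The ring of this molecule has five atoms, and three of them are methylene groups.

What sits on the atoms of the other reactant, `[CH2:2]=[O+:1][O-:9]`? C2 is a methylene end: it carries two hydrogens and is drawn with a double bond to O1. O1 holds the formal positive charge and is singly bonded to O9. O9 holds the formal negative charge and carries nothing else.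

As drawn, from left to right, this step is a 1,3-dipolar cycloaddition of a carbonyl oxide to an alkene.

The ring that holds the reacting double bond sits under the dipole's middle atom, and the group on that ring's reacting carbon points away from that atom.

Which atom meets which? C2-C4 forms, joining the methylene end of the dipole to the carbon that bears the acetoxy group. O9-C8 forms, joining the terminal oxygen to the carbon that bears the hydrogen. Two bonds form, and each joins one end of the dipole to one end of the double bond.

What becomes of the bonds already present? C2-O1 drops to a single bond, and the formal charges on O1 and O9 are gone from the drawing of the product. C4-C8 drops to a single bond. The two oxygen atoms stay joined to each other. The acetoxy group stays on C4, and the hydrogen stays on C8.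

What does the product look like? The product, `CC(=O)O[C@:4]12CCC[C@H:8]1[O:9][O:1][CH2:2]2`, has two rings of five atoms that share one carbon-carbon bond. One of them is the carbocycle of the alkene. The other holds three carbon atoms and two oxygen atoms. Going round this new ring, one meets C2, O1, O9, C8 and C4, and then C2 again. C2 is now a methylene group between O1 and C4. C4 carries no hydrogen, and C8 carries O9 and its one hydrogen.

Does anything leave? Every atom of the two reactants stands in the product.

Energies are electronic, at B3LYP-D3(BJ)/def2-SVP in the gas phase, counted from the complex of the two partners; how far a bond has come means the share made of its change in Wiberg bond order between the path's two ends. 2.9 kcal/mol up to the saddle point, -61.1 kcal/mol from end to end of the path. The saddle point in numbers: C2-C4 2.43 Å (bond order 0.21) and O9-C8 2.37 Å (bond order 0.20).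

There the two forming bonds have come 20% of their way on the mean; in its class, 105 steps computed alike, the median is 21% and eight of ten lie between 18% and 28%: this step lies inside that span. Halved at the median of their reaction energies, -52.4 kcal/mol, these steps show a median of 20% at the saddle points of the more downhill half and of 25% in the other half: in this class the bonds have come less far at the saddle points of the more downhill steps; this step is of the more downhill half. Three classes computed alike, in the order of their median reaction energies, each with that median and with the median of how far the bonds have come at its saddle points: this step's own class, 105 steps: -52.4 kcal/mol, 21%; 44 steps of the kind an uncatalysed four-centre hydrosilylation of carbon dioxide: -12.1 kcal/mol, 49%; 495 steps of the kind a cheletropic loss of sulfur dioxide from a 3-sulfolene to a diene: +1.0 kcal/mol, 54%. Eight of ten or more of the steps of this step's class keep within 7 points of its median; allow for as much on a next step of the class; less far the more downhill that next step is. At the more reliable ωB97M-V/def2-TZVP the median reaction energy for the cheletropic loss of sulfur dioxide from a 3-sulfolene to a diene would be about +14 kcal/mol in place of +1.0 kcal/mol.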